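`CO[C:6](=[CH2:9])[CH2:7][CH2:4][C:5](c1ccccc1)=[CH2:2]`

Six atoms make up the ring in which the bonds change at the saddle point: C9, C6, C7, C4, C5 and C2, in a chair. The reactant is `C=C(CCC(=C)c1ccccc1)OC`, with labels `CO[C:6](=[CH2:9])[CH2:7][CH2:4][C:5](c1ccccc1)=[CH2:2]`. C6 carries the methoxy group and a double bond to the methylene end C9. C5 carries the phenyl group and a double bond to the methylene end C2. C7 and C4 link these two carbons.

Which bonds change? C9-C2 forms and C7-C4 breaks in the same step. C6-C7 rises to a double bond and C4-C5 rises to a double bond. C9-C6 drops to a single bond and C5-C2 drops to a single bond. The step drawn here, read from left to right, is a Cope rearrangement. With labels the product is `CO[C:6]([CH2:9][CH2:2][C:5](c1ccccc1)=[CH2:4])=[CH2:7]`. Without them it is `C=C(CCC(=C)c1ccccc1)OC`, the very structure drawn for the reactant.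

Where do the geometries come from? The saddle point and the minima on both sides were optimised at B3LYP-D3(BJ)/def2-SVP, and each other level here is a single point on those geometries. Two matters stay open: what each level gives for this step, and how far its barrier stands from that of the geometry's own level.

What follows is electronic energy at B3LYP-D3(BJ)/def2-SVP in the gas phase wherever nothing else is named, with each barrier counted from the reactant at its lowest located minimum. How high is the saddle point at its own level? The calculation finds a barrier in electronic energy above the reactant at its lowest located minimum at B3LYP-D3(BJ)/def2-SVP in the gas phase that comes to 32.6 kcal/mol. And across the step? Here the two sides are separated by a reaction energy in electronic energy between the separate, relaxed molecules of the two sides at B3LYP-D3(BJ)/def2-SVP in the gas phase that comes to 0.0 kcal/mol.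

What does B3LYP/def2-SVP give? On those geometries the calculation yields a barrier in electronic energy above the reactant at its lowest located minimum at B3LYP/def2-SVP//B3LYP-D3(BJ)/def2-SVP in the gas phase that comes to 31.5 kcal/mol. Across the step stands a reaction energy in electronic energy between the separate, relaxed molecules of the two sides at B3LYP/def2-SVP//B3LYP-D3(BJ)/def2-SVP in the gas phase that comes to 0.0 kcal/mol. In electronic energy in the gas phase, the change from B3LYP-D3(BJ)/def2-SVP to B3LYP/def2-SVP//B3LYP-D3(BJ)/def2-SVP lowers the barrier, counted from the reactant at its lowest located minimum, by 1.1 kcal/mol.

What does PBE0-D3(BJ)/def2-SVP give, the next functional on the same basis set? On the same geometries there is a barrier in electronic energy above the reactant at its lowest located minimum at PBE0-D3(BJ)/def2-SVP//B3LYP-D3(BJ)/def2-SVP in the gas phase that comes to 30.0 kcal/mol. Between the two sides lies a reaction energy in electronic energy between the separate, relaxed molecules of the two sides at PBE0-D3(BJ)/def2-SVP//B3LYP-D3(BJ)/def2-SVP in the gas phase that comes to 0.0 kcal/mol. In electronic energy in the gas phase, the change from B3LYP-D3(BJ)/def2-SVP to PBE0-D3(BJ)/def2-SVP//B3LYP-D3(BJ)/def2-SVP lowers the barrier, counted from the reactant at its lowest located minimum, by 2.5 kcal/mol.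

And what does M06-2X/6-311+G(d,p) give, with another functional and another basis set at once? On those geometries comes a barrier in electronic energy above the reactant at its lowest located minimum at M06-2X/6-311+G(d,p)//B3LYP-D3(BJ)/def2-SVP in the gas phase that comes to 36.4 kcal/mol. Across the step stands a reaction energy in electronic energy between the separate, relaxed molecules of the two sides at M06-2X/6-311+G(d,p)//B3LYP-D3(BJ)/def2-SVP in the gas phase that comes to 0.0 kcal/mol. In electronic energy in the gas phase, the change from B3LYP-D3(BJ)/def2-SVP to M06-2X/6-311+G(d,p)//B3LYP-D3(BJ)/def2-SVP raises the barrier, counted from the reactant at its lowest located minimum, by 3.8 kcal/mol.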